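`[CoH:4]<-1(<-[C-]#[O+])(<-[C-]#[O+])(<-[P:5](C)(C)C)<-[CH2:3]=[CH:1]1CNC(=S)N/N=C1\C(Nc2ccc(C)cc21)=O`

The organic partner is the allyl thiosemicarbazone of a methylisatin, held on Co4 through its terminal alkene C1-C3, with the hydride H4 on the same cobalt: `[CoH:4]<-1(<-[C-]#[O+])(<-[C-]#[O+])(<-[P:5](C)(C)C)<-[CH2:3]=[CH:1]1CNC(=S)N/N=C1\C(Nc2ccc(C)cc21)=O>>[Co:4](<-[C-]#[O+])(<-[P:5](C)(C)C)(<-[C-]#[O+])[C@@H:1](CNC(N/N=C1/c2c(ccc(c2)C)NC1=O)=S)[CH3:3]`. C3 is the terminal methylene, C1 carries the side chain ending in the isatin, and the thiourea sulfur and the isatin stay clear of the cobalt in the drawing. The drawing shows an insertion of an alkene into a cobalt-hydrogen bond that gives the branched alkyl. Arrows mark atoms through which ligands lend electrons to the metal, and neighbouring carbons with arrows are held side-on as one unit. In the starting complex Co4 bears trimethylphosphine and two carbon monoxide ligands. At the start the alkene is already lined up with the bond from Co4 to H4. The origin of both energies and geometries is OrbMol v2, a neural network potential; OrbMol v2 approximates ωB97M-V/def2-TZVPD, and a small network trained at that level on similar steps corrected energies and geometries alike. The complex was computed as a singlet throughout.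

The forecaster saw the drawing, the kind of step, the method and a note on the starting form, and no number. The forecaster read the start as a saturated cobalt hydride and the end as an unsaturated secondary alkyl, with H4 moved onto the terminal carbon C3 and C1 left on Co4. It judged that electron count the main cost of the step. It reasoned that a strong cobalt-hydrogen bond and the alkene's hold on the metal were being traded for a new carbon-hydrogen bond and a cobalt-carbon bond, and that the vacant site stayed poorly compensated. It also reasoned that the carbonyl ligands drew density away from the metal, which weakened back-donation and left the alkene fairly labile, while the phosphine pushed density in and loosened the hydride, and with little reorganisation needed it expected easy migration and a moderate barrier. It noted that the long side chain at C1 added some crowding near the phosphine and carbonyls. It expected the new methyl group at C3 to return a carbon-hydrogen bond to the vacant site and recover part of the loss, and it judged the step mildly uphill overall. For the transition state it pictured a compact arrangement with H4 near the metal, Co4-H4 stretched only a little from its usual length and C3-H4 still long.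

Energies are gas-phase electronic energy, counted from the starting form. The computation finds a 1.5 kcal/mol barrier. One starting conformer stands behind the barrier. The guess for the barrier, 9.0 kcal/mol, came out 7.5 kcal/mol too high. The same profile carries an activation barrier of 9.2 kcal/mol for the way back. The end lies 7.7 kcal/mol below the start, and the forecast of 4.0 kcal/mol for the end minus the start was 11.7 kcal/mol too high. For your own planning, one barrier of the step, forward or back, lies near the error of the method. Zero-point energy is left out of the electronic energies, while a hydrogen moves in this step.

Now the geometry. C3-H4 forms, and Co4-H4 and Co4-C3 pass into an agostic contact. C3-H4 is 1.67 Å in the transition state and 1.16 Å in the second minimum, and on C3-H4 at the transition state the forecaster offered 1.70 Å, which is 0.03 Å too long. In the first minimum Co4-H4 is 1.47 Å, at the transition state 1.49 Å, in the second minimum 1.75 Å, and for Co4-H4 at the saddle point the guess was 1.52 Å, 0.03 Å too long. At the transition state Co4-C3 is 2.12 Å; it is 2.17 Å in the first minimum and 2.21 Å in the second minimum. The drawing leaves it out, but at the end H4 and C3 are still held by Co4, an agostic contact. In the carbon frame, at the saddle point C1-C3 is 1.40 Å; it is 1.37 Å in the first minimum and 1.50 Å in the second minimum, and Co4-C1 is 2.09 Å at the transition state and 1.96 Å in the second minimum. At the saddle point the angle Co4-H4-C3 comes to 84°, and the angle C1-Co4-H4 measures 90° in the transition structure. On Co4, P5 starts opposite H4, and at the end it stands beside H4, and Co4-P5 goes from 2.19 Å through 2.17 Å at the saddle point to 2.21 Å.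

Forms with the ligands rearranged were not computed, and no other reactive group of the molecule was tried. Only this one step of the cycle was calculated. The calculation did not choose which carbon ends on cobalt; the drawing set it.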